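`c1ccc(O[C@H:1]([CH2:8][CH:2]=[CH2:4])[CH:3]=[CH2:9])cc1>>c1ccc(O/[CH:1]=[CH:3]/[CH2:9][CH2:4][CH:2]=[CH2:8])cc1`

`Fc1cc(F)cc([C@H:1]([CH2:8][CH:2]=[CH2:4])[CH:3]=[CH2:9])c1>>Fc1cc(F)cc(/[CH:1]=[CH:3]/[CH2:9][CH2:4][CH:2]=[CH2:8])c1`

The two reactions drawn here belong to one class: read from left to right, each is a Cope rearrangement.

One group is swapped between the two structures: the phenoxy member carries a phenoxy group on C1, and the 3,5-difluorophenyl member carries a 3,5-difluorophenyl group on that same carbon. The rest of the two starting materials is drawn alike. C1 holds one hydrogen, the changed group, a three-carbon arm running C8, C2, C4, and a vinyl arm running C3, C9. Read along the chain, that gives two carbon-carbon double bonds, C4-C2 and C3-C9, with C8 and C1 as the two saturated carbons between them. In the phenoxy member, an oxygen links the benzene ring to C1. In the 3,5-difluorophenyl member, a ring carbon is bonded straight to C1, and both fluorines stand meta to that ring carbon. In both reactions, C4-C9 forms and C8-C1 breaks. In the same step, C2-C8 rises to a double bond, C1-C3 rises to a double bond, C4-C2 drops to a single bond and C3-C9 drops to a single bond. The changed group therefore sits directly on C1, one end of the bond that breaks. Each product is an open chain: a terminal double bond C8-C2, two methylene carbons C4 and C9, then the double bond C3-C1, with the phenoxy or 3,5-difluorophenyl group on C1.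

The geometries come from B3LYP-D3(BJ)/def2-SVP for both kinds of energy, the harmonic frequencies from the same level; which barrier is the lower is said only for gaps over 1.0 kcal/mol; either member's barrier starts from the reactant at its lowest located minimum; the barriers are told at B3LYP-D3(BJ)/def2-SVP, in the gas phase, all of them; for the free energies every molecule counts as an ideal gas at 1 atm and 298.15 K.

For the phenoxy member the barrier in electronic energy is 31.8 kcal/mol, for the 3,5-difluorophenyl member it is 27.9 kcal/mol: the two lie 3.9 kcal/mol apart, and the 3,5-difluorophenyl member has the lower barrier.

In free energy the calculation gives 32.6 kcal/mol for the phenoxy member and 28.9 kcal/mol for the 3,5-difluorophenyl member; between the two lies a gap of 3.7 kcal/mol, the 3,5-difluorophenyl member being the lower.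

Between electronic energy and free energy the two barriers move by +0.8 kcal/mol (the phenoxy member) and +1.0 kcal/mol (the 3,5-difluorophenyl member); the gap, the 3,5-difluorophenyl member's barrier less the phenoxy member's, goes from -3.9 kcal/mol to -3.7 kcal/mol: a move of 0.2 kcal/mol.

Among 249 counted pairs that 192 reactions of the class form, a barrier's move has a median size of 0.7 kcal/mol, a gap's move one of 0.4 kcal/mol, and eight of ten gaps move by no more than 0.7 kcal/mol; 150 of the pairs have a gap that is called in electronic energy: in free energy the order is kept in 139 of these, turned round in none and too close to call in 11; this pair is among those counted.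

If a further pair of this class is in question, the gap in free energy is estimated as the gap in electronic energy, plus or minus 0.7 kcal/mol in eight cases of ten; a barrier by itself moves by 0.7 kcal/mol in the median, more than a gap (0.4 kcal/mol) but less than twice as far; the 0.7 kcal/mol comes from the spread of the gaps' moves and holds nothing of the error of the harmonic treatment.

The gap of this pair moves by 0.2 kcal/mol, which lies within the 0.7 kcal/mol of eight in ten; and the order stands: the lower barrier is the 3,5-difluorophenyl member's in electronic energy and in free energy.

How often such an estimate holds was counted on some computed cases of the class; for further cases it may hold less often.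

The electronic barriers are better taken from ωB97M-V/def2-TZVP, which on the same geometries gives 39.0 kcal/mol for the phenoxy member and 35.4 kcal/mol for the 3,5-difluorophenyl member.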